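Which bonds have to be made and broken in `CC[C@H:3]1[C:4](=O)[CH:7]=[C:2]1c1ccccc1>>CC/[CH:3]=[C:2](/c1ccccc1)[CH:7]=[C:4]=O`? Read the labels across the arrow. C4-C3 breaks, and no pair of atoms that stands apart in the reactant ends up newly joined in the product. The rest is a change of bond order. C4-C7 rises to a double bond. C2-C3 rises to a double bond. C7-C2 drops to a single bond.

What are you looking at on the left? `CC[C@H:3]1[C:4](=O)[CH:7]=[C:2]1c1ccccc1` is a cyclobutenone, a four-membered ring of C2, C3, C4 and C7. C4 is the carbonyl carbon, C3 carries the ethyl group and one hydrogen, C7 carries one hydrogen, and C2 carries the phenyl group. Where is the ring's double bond? It joins C7 and C2, so C3 is the one saturated carbon of the ring, placed between the carbonyl carbon and the carbon with the phenyl group. The bond that breaks therefore joins that saturated carbon to the carbonyl carbon. Cut it and the ring is gone: C3, C2, C7 and C4 remain as an open chain in that order, with the oxygen still on C4.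

How do the electrons get there? Two curly arrows do the job: the pair of the breaking bond goes to the link between C2 and C3, and one pair of the ring's double bond goes to the link between C7 and C4.

And what stands on the right? `CC/[CH:3]=[C:2](\[CH:7]=[C:4]=O)c1ccccc1` is a ketene: C4 bears the oxygen on one side and a double bond to C7 on the other. C7 hangs on C2, which keeps the phenyl group and is double-bonded to C3, and C3 keeps the ethyl group. No hydrogen changes its atom. C3 is a stereocentre in the reactant as drawn and an alkene carbon in the product, where the ethyl group stands on the same side as C7, opposite the phenyl group.

How high is the pass between these two structures?

Energies are electronic, at B3LYP-D3(BJ)/def2-SVP; the barrier is counted from the minimum at the reactant end of the path; each number in a solvent rests on single points at the gas-phase geometries and is set against the gas phase; 0.5 kcal/mol or less counts as about the same. For this ring opening the calculation finds a barrier of 27.2 kcal/mol in the gas phase. Acetonitrile raises the barrier by 2.0 kcal/mol in the conductor-like model and raises it by 2.2 kcal/mol in SMD. Toluene raises the barrier by 1.1 kcal/mol in the conductor-like model and raises it by 1.3 kcal/mol in SMD. Acetonitrile leaves the barrier 0.9 kcal/mol above where toluene leaves it, both in the conductor-like model. The charges are IAO charges. The labelled atoms are the four ring atoms of the reactant as drawn, C2, C3, C4 and C7, and the bonds that change at them are C4-C3, which breaks, C4-C7 and C2-C3, which rise to double bonds, and C7-C2, which drops to a single bond. Signs aside, the labelled atoms bear 0.17 e more charge at the transition state than at the reactant end of the path. In every 100 steps computed alike whose labelled atoms bear over 0.10 e more charge, signs aside, at the transition state, acetonitrile in the conductor-like model lowers the barrier in 64, raises it in 16 and leaves it about the same in 20: this step belongs to the 16 with the higher barrier; in SMD acetonitrile raises this step's barrier.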